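`CC[C:1](CC(=O)C(F)(F)F)([CH2:7]C)[S@:9](C)=[O:4]>>CC/[C:1](CC(=O)C(F)(F)F)=[CH:7]\C.C[S:9][OH:4]`

`CC[C:1](CC(F)(F)F)([CH2:7]C)[S@:9](C)=[O:4]>>CC/[C:1](CC(F)(F)F)=[CH:7]\C.C[S:9][OH:4]`

Read from left to right, both reactions drawn here are of one class: each is a sulfoxide syn elimination.

Common to both reactions is the reacting core. Each starting molecule is a methyl sulfoxide: the sulfur atom S9 carries O4 and a methyl group, and it is bonded to C1. Besides S9, C1 carries two ethyl groups and a methylene group. One of the ethyl groups supplies the reacting atoms: its methylene carbon is C7, and H7 is a hydrogen on C7.

In both reactions H7 passes from C7 to O4: the H7-C7 bond breaks and the H7-O4 bond forms. The C1-S9 bond breaks, C7-C1 rises to a double bond, and S9-O4 drops to a single bond.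

The two members differ in the one group carried by the methylene carbon on C1. In the trifluoroacetyl member, this carbon bears a trifluoroacetyl group, a carbonyl carbon with a trifluoromethyl group on it. In the trifluoromethyl member, it bears a trifluoromethyl group directly. The varied group therefore stands on a carbon next to C1, and no bond to it or within it forms or breaks.

Each reaction gives two products. One is an alkene: C1 retains an ethyl group and the methylene carbon with its varied group, and C7 carries a methyl group and one hydrogen. The other product is methanesulfenic acid in both reactions, with S9 bearing the methyl group and O4, and O4 bearing the former H7.

A barrier means, for both members, the height above the reactant at its lowest located minimum; two barriers that lie 1.0 kcal/mol or less apart count as too close to call; both kinds of energy are computed on one set of geometries, optimised at B3LYP-D3(BJ)/def2-SVP, with the harmonic frequencies from there; the level B3LYP-D3(BJ)/def2-SVP and the gas phase apply to every barrier here; a free energy here means 298.15 K and an ideal gas at 1 atm for every molecule.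

For the trifluoroacetyl member the barrier in electronic energy is 23.3 kcal/mol, for the trifluoromethyl member it is 21.0 kcal/mol: the trifluoromethyl member has the lower barrier, by 2.3 kcal/mol.

In free energy the calculation gives 18.3 kcal/mol for the trifluoroacetyl member and 16.3 kcal/mol for the trifluoromethyl member, a gap of 2.0 kcal/mol with the trifluoromethyl member as the lower.

The trifluoroacetyl member's barrier moves by -5.0 kcal/mol from electronic energy to free energy, the trifluoromethyl member's by -4.7 kcal/mol; the gap, the trifluoromethyl member's barrier less the trifluoroacetyl member's, goes from -2.3 kcal/mol to -2.0 kcal/mol: a move of 0.3 kcal/mol.

Over 71 counted pairs, made of 85 reactions of this class, the sizes of the moves have these medians: 4.3 kcal/mol for a barrier, 0.6 kcal/mol for a gap; for eight of ten gaps the move is 1.4 kcal/mol or less; where the gap is called in electronic energy, in 41 pairs, the order holds in free energy in 33, turns in none and is too close to call in 8; this pair is among those counted.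

Should a further pair of this class come up, the estimate of the gap in free energy is the gap in electronic energy, to within 1.4 kcal/mol in eight cases of ten; a barrier by itself moves by 4.3 kcal/mol in the median, at least twice as far as a gap (0.6 kcal/mol); what is counted is what the change of the kind of energy does to a pair's gap, not the error of the harmonic treatment.

Worked on this pair: a move of 0.3 kcal/mol, within the allowance of 1.4 kcal/mol; and the order stands: the lower barrier is the trifluoromethyl member's in electronic energy and in free energy.

How often such an estimate holds was counted on some computed cases of the class; for further cases it may hold less often.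

With the geometries unchanged, a better level, ωB97M-V/def2-TZVP, gives electronic barriers of 35.8 kcal/mol for the trifluoroacetyl member and 32.2 kcal/mol for the trifluoromethyl member.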